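Start with what sits on or next to the reacting atoms in the step as drawn: `CC(C)C[C@@H:8]([CH:4]=[CH2:6])[O:5][C:7]#[N:2]>>CC(C)C/[CH:8]=[CH:4]\[CH2:6][N:2]=[C:7]=[O:5]`. The molecule on the left is `[CH2:6]=[CH:4][C@H:8](CC(C)C)[O:5][C:7]#[N:2]`, and the atom with the most on it is C8. C8 carries four different groups: one hydrogen, the oxygen O5, the vinyl group made of C4 and C6, and an isobutyl group joined through its methylene. C8 is therefore a stereocentre, and the reactant is drawn as one enantiomer. Of the six reacting atoms, C8 is the only one that bears a carbon group from outside their set. C4 bears one hydrogen, and C6, the end of the vinyl group, bears two. O5 links C8 to C7, and C7 has no neighbours but O5 and N2: this is the cyano group on oxygen. N2 is a terminal atom with no substituent. The molecule on the right is `CC(C)C/C=C\CN=C=O`, an open chain with the isocyanate group at one end and the isobutyl group at the other.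

The step drawn here, read from left to right, is a [3,3]-sigmatropic rearrangement of an allylic cyanate or thiocyanate to an isocyanate or isothiocyanate.

Now follow the atoms across the arrow. One bond forms: N2-C6, which joins the nitrogen end of the cyanate to the methylene end of the vinyl group. One bond breaks: O5-C8, the carbon-oxygen bond at the stereocentre. Four further bonds change order in the same step. C7-O5 rises to a double bond. C8-C4 rises to a double bond. C4-C6 drops to a single bond. N2-C7 goes from a triple bond to a double bond.

At the saddle point the reacting atoms form a ring of six atoms, which runs N2, C7, O5, C8, C4, C6 and closes through N2-C6. C7 keeps both of its neighbours, O5 and N2, across the whole step. The isobutyl group stays on C8, and no bond to it changes. In the product C8 has three neighbours and sits in the double bond to C4, so the stereocentre of the reactant is gone. C6 keeps its two hydrogens and is now a methylene between C4 and N2.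

How far have N2-C6 and O5-C8 come at the saddle point?

At B3LYP-D3(BJ)/def2-SVP in the gas phase: electronic energies, counted from the minimum at the reactant end of the path; a bond's progress is the share made of its change in Wiberg bond order between the path's two ends.

12.0 kcal/mol is the barrier, -31.7 kcal/mol the reaction energy.

The saddle point has N2-C6 at 2.46 Å (bond order 0.17) and O5-C8 at 2.05 Å (bond order 0.33).

39%: so far, on the mean, the two forming and breaking bonds have come at the saddle point; over 162 steps of the class, computed alike, the median is 38%, and the middle eight tenths run from 34% to 41%: this step lies inside that span.

Halved at the median of their reaction energies, -29.8 kcal/mol, these steps show a median of 36% at the saddle points of the more downhill half and of 40% in the other half: in this class the bonds have come less far at the saddle points of the more downhill steps; this step is of the more downhill half.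

Its class beside two others computed alike, in the order of their median reaction energies; each gives that median and the median of how far the bonds have come at the saddle points: 222 steps of the kind a diimide reduction of an alkene: -71.4 kcal/mol, 21%; this step's own class, 162 steps: -29.8 kcal/mol, 38%; 158 steps of the kind a loss of carbon monoxide from a furan-2,3-dione to an alpha-oxoketene: +18.8 kcal/mol, 69%.

In this step's class the bonds have come within 4 points of the class's median in eight of ten or more of the steps: so much to allow for on a next step of the class; less far the more downhill that next step is.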